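The bonds to be made and broken can be read off the drawn reaction, `C[C@:10]12[N:2]=[N:9][C@H:6]([N:7]=[N:4]1)[C:11](C)=[C:3]2CO>>C[c:10]1[n:2][n:9][cH:6][c:11](C)[c:3]1CO.[N:7]#[N:4]`. Two bonds break, C10-N4 and N7-C6, and no bond is made between atoms that were apart. C10 and C6 are the two bridgeheads of the bicyclic reactant, joined by three bridges: N2 and N9, N4 and N7, C3 and C11. C10 and C11 each carry a methyl group, C3 carries a hydroxymethyl group, and C6 carries a hydrogen. Loss of the bridge of N4 and N7 leaves C10, N2, N9, C6, C11 and C3 as a six-membered ring. N4-N7, drawn double, rises to a triple bond in the departing dinitrogen. C10-N2, C10-C3, C6-N9 and C6-C11 gain double-bond character in the product ring. As drawn, from left to right, this step is a retro-Diels-Alder loss of dinitrogen from the bicyclic adduct of an azine and an alkyne.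

How high is the saddle point on this path, and how far does that number differ from one level of theory to another? The saddle point and the minima on both sides were optimised at B3LYP-D3(BJ)/def2-SVP, and every other level is a single point on those geometries. The level is B3LYP-D3(BJ)/def2-SVP in the gas phase and the energies are given in electronic energy, unless something else is named; a barrier is counted from the reactant at its lowest located minimum.

The shifts come in turn, one level at a time. What does B3LYP/def2-SVP do on these geometries, with the basis set left as it is? In electronic energy in the gas phase, the change from B3LYP-D3(BJ)/def2-SVP to B3LYP/def2-SVP//B3LYP-D3(BJ)/def2-SVP moves the barrier, counted from the reactant at its lowest located minimum, by 0.2 kcal/mol, which counts as about the same. What does a change of basis set alone do, at B3LYP-D3(BJ)/def2-TZVP? In electronic energy in the gas phase, the change from B3LYP-D3(BJ)/def2-SVP to B3LYP-D3(BJ)/def2-TZVP//B3LYP-D3(BJ)/def2-SVP moves the barrier, counted from the reactant at its lowest located minimum, by 0.5 kcal/mol, which counts as about the same. Two further levels carry other functionals on that same basis set: PBE0-D3(BJ)/def2-TZVP and ωB97X-D/def2-TZVP. For the first of these, in electronic energy in the gas phase, the change from B3LYP-D3(BJ)/def2-SVP to PBE0-D3(BJ)/def2-TZVP//B3LYP-D3(BJ)/def2-SVP raises the barrier, counted from the reactant at its lowest located minimum, by 1.1 kcal/mol. For the second, in electronic energy in the gas phase, the change from B3LYP-D3(BJ)/def2-SVP to ωB97X-D/def2-TZVP//B3LYP-D3(BJ)/def2-SVP raises the barrier, counted from the reactant at its lowest located minimum, by 1.1 kcal/mol.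

What height does the saddle point have at each of these levels? On the geometries optimised at B3LYP-D3(BJ)/def2-SVP, the saddle point's and those of the minima on both sides, the barrier in electronic energy above the reactant at its lowest located minimum in the gas phase comes to 3.1 kcal/mol at B3LYP-D3(BJ)/def2-SVP, 2.9 kcal/mol at B3LYP/def2-SVP, 2.6 kcal/mol at B3LYP-D3(BJ)/def2-TZVP, 4.2 kcal/mol at PBE0-D3(BJ)/def2-TZVP and 4.2 kcal/mol at ωB97X-D/def2-TZVP.

The other side of the saddle point remains: what energy separates the reactant from the ring compound and dinitrogen? The calculation arrives at a reaction energy in electronic energy between the separate, relaxed molecules of the two sides at B3LYP-D3(BJ)/def2-SVP in the gas phase that comes to -57.3 kcal/mol. Next in the same order of levels stands a reaction energy in electronic energy between the separate, relaxed molecules of the two sides at B3LYP/def2-SVP//B3LYP-D3(BJ)/def2-SVP in the gas phase that comes to -62.4 kcal/mol. The change of basis set brings a reaction energy in electronic energy between the separate, relaxed molecules of the two sides at B3LYP-D3(BJ)/def2-TZVP//B3LYP-D3(BJ)/def2-SVP in the gas phase that comes to -61.6 kcal/mol. The two levels with other functionals close the series with a reaction energy in electronic energy between the separate, relaxed molecules of the two sides at PBE0-D3(BJ)/def2-TZVP//B3LYP-D3(BJ)/def2-SVP in the gas phase that comes to -52.1 kcal/mol, and with a reaction energy in electronic energy between the separate, relaxed molecules of the two sides at ωB97X-D/def2-TZVP//B3LYP-D3(BJ)/def2-SVP in the gas phase that comes to -60.9 kcal/mol.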